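Bonds to sort out in `c1cc(O)ccc1/C=C/CO[C@H]([CH:9]=[CH2:2])c1ccc(O)cc1.c1cc(ccc1F)[C:6]#[N+:4][O-:3]>>c1c(O)ccc(c1)/C=C/CO[C@@H](c1ccc(O)cc1)[C@@H:9]1[O:3][N:4]=[C:6]([CH2:2]1)c1ccc(F)cc1`: C2-C6 and C9-O3 are the ones to make. Nothing drawn breaks outright. C2-C9 becomes single. C6 and N4 are triple-bonded in the reactant and double-bonded in the product. N4-O3 is drawn single on both sides, with N4 formally positive and O3 formally negative in the reactant and both neutral in the product.

The drawing shows a cycloaddition of a nitrile oxide to a terminal alkene.

Now the neighbours. In the substrate, C2 is the methylene end of the vinyl group. C9 is the inner vinyl carbon, and it is joined to the stereocentre that holds the ether oxygen and a hydroxyphenyl ring. In the fluorophenyl nitrile oxide, C6 carries the fluorophenyl ring, and N4 stands between C6 and O3. The substrate also has a second carbon-carbon double bond, in the arm on the ether oxygen, and that one is drawn unchanged in the product. The product has a new five-membered ring.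

Open questions. How far apart are the atoms of each new bond at the transition state? How much bonding is there between them? What has happened to the old multiple bonds in that structure? Which partner gives electrons? How large is the barrier, and where does the step finish? Behind both geometries and energies stands the neural network potential OrbMol v2. The potential mimics ωB97M-V with def2-TZVPD. A small network taught on similar steps at the potential's target DFT level corrected both geometries and energies.

Distances come first. The saddle point has C2-C6 of length 2.20 Å and C9-O3 at 2.31 Å. For scale, the product has C2-C6 measuring 1.50 Å at the path's end and a C9-O3 distance of 1.44 Å at the path's end.

Next, the bonding. Note for later: GFN2-xTB gave the Wiberg bond orders and the charges. The saddle point carries a C2-C6 bond order of 0.25 in the transition state and a C9-O3 bond order of 0.17. In the old framework, the same structure has a C2-C9 bond order of 1.71, a C6-N4 bond order of 2.06 and an N4-O3 bond order of 1.37.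

Which way does charge go between the partners? The substrate has given up electron density at the transition state, and the fluorophenyl nitrile oxide has taken up electron density at the saddle point.

That leaves the energies. For all of them, numbers mean gas-phase electronic energy, measured from the partners' complex. How high is the climb? In the calculation, this step has a barrier of 16.2 kcal/mol. And the far side of the saddle point? The computed step has an energy of reaction of -49.2 kcal/mol from one end of the path to the other. One arrangement and conformer of the partners was followed, and a lower one is not ruled out.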